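`c1coc(/[CH:4]=[CH:2]/[CH:7]=[CH2:3])c1.C=CC(=O)[CH:9]=[CH2:1]`

I begin with the ring of six atoms in which the bonds change: C3, C7, C2 and C4 from one molecule, C9 and C1 from the other. The step is `c1coc(/[CH:4]=[CH:2]/[CH:7]=[CH2:3])c1.C=CC(=O)[CH:9]=[CH2:1]>>C=CC(=O)[C@@H:9]1[CH2:3][CH:7]=[CH:2][C@@H:4](c2ccco2)[CH2:1]1`. The step drawn here, read from left to right, is a Diels-Alder reaction. C4 carries the five-membered ring with its oxygen, and C3 is the methylene end of the chain. C9 stands next to the carbonyl group, and C1 is the methylene end of that vinyl arm. Two bonds form, C3-C9 and C4-C1. C7-C2 rises to a double bond. C3-C7 drops to a single bond, and so do C2-C4 and C9-C1. The transition state is exo. I commit to that reading and move on.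

Now the open questions. How high is the barrier of this step? Which kind of energy does that height belong to? From which zero do I count it?

Before any energy I fix the convention: here the level is ωB97M-V/def2-TZVP//B3LYP-D3(BJ)/def2-SVP in the gas phase, energies are told in electronic energy and a barrier is measured from the separated molecules, save where something else is named. On that footing the saddle point carries a barrier of 16.0 kcal/mol above the separated molecules, in electronic energy at ωB97M-V/def2-TZVP//B3LYP-D3(BJ)/def2-SVP in the gas phase. Zero-point energy is the next term, and with it I have a barrier of 18.0 kcal/mol above the separated molecules, in electronic energy with zero-point energy at ωB97M-V/def2-TZVP//B3LYP-D3(BJ)/def2-SVP in the gas phase. Enthalpy comes after that, with a barrier of 17.1 kcal/mol above the separated molecules, in enthalpy at ωB97M-V/def2-TZVP//B3LYP-D3(BJ)/def2-SVP in the gas phase. Free energy is the next kind, and the calculation finds a barrier of 30.7 kcal/mol above the separated molecules, in free energy (harmonic, 1 atm) at ωB97M-V/def2-TZVP//B3LYP-D3(BJ)/def2-SVP in the gas phase. The low modes get their own treatment, and that version comes to a barrier of 31.7 kcal/mol above the separated molecules, in free energy (low modes after Grimme, 1 atm) at ωB97M-V/def2-TZVP//B3LYP-D3(BJ)/def2-SVP in the gas phase.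

The standard state of a free energy for dissolved molecules is a fixed concentration of each species, in place of a fixed pressure. Moving to that standard state, the harmonic treatment comes to a barrier of 28.8 kcal/mol above the separated molecules, in free energy (harmonic, 1 M) at ωB97M-V/def2-TZVP//B3LYP-D3(BJ)/def2-SVP in the gas phase. With the low modes treated as before, I get a barrier of 29.8 kcal/mol above the separated molecules, in free energy (low modes after Grimme, 1 M) at ωB97M-V/def2-TZVP//B3LYP-D3(BJ)/def2-SVP in the gas phase.

That closes the kinds of energy. Now the zero. All of these barriers start from the separated molecules. The reactant end of the path is a minimum of its own, the complex of the two partners. Taking that minimum as the start, I get a barrier of 18.7 kcal/mol above the complex of the two partners, in electronic energy at ωB97M-V/def2-TZVP//B3LYP-D3(BJ)/def2-SVP in the gas phase. The free-energy count from the same start gives a barrier of 22.7 kcal/mol above the complex of the two partners, in free energy (harmonic, 1 M) at ωB97M-V/def2-TZVP//B3LYP-D3(BJ)/def2-SVP in the gas phase.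

How far apart do the two zeros lie? Counted from the complex of the two partners the barrier in electronic energy at B3LYP-D3(BJ)/def2-SVP in the gas phase is 4.6 kcal/mol higher than counted from the separated molecules. One caution: in a basis of this size each partner borrows the other's basis functions once the two are close, which lowers the complex and the transition state by a few kcal/mol against the separated molecules (basis-set superposition).

Now the end of the path. The step closes with a reaction energy of -32.8 kcal/mol between the minima at the two ends of the path, in electronic energy at B3LYP-D3(BJ)/def2-SVP in the gas phase. The path ends with a reaction energy of -38.8 kcal/mol between the minima at the two ends of the path, in electronic energy at ωB97M-V/def2-TZVP//B3LYP-D3(BJ)/def2-SVP in the gas phase.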